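Look at the reactant with me, `CC(O)C1(C)N[CH:6]1[OH:8]`, and put yourself in the place of somebody who has only the drawing. The forecaster thought at once of a four-centre loss of dihydrogen with nothing to catalyse it. You can read the bookkeeping off the structures yourself. C6 carries H6 and the hydroxyl oxygen O8, and O8 carries H8. C6-H6 breaks. O8-H8 breaks. H8-H6 forms. What remains is `CC(O)C1(C)NC1=O` beside `[H][H]`, and the reacting atoms make a ring of four atoms at the saddle point.

How high did the forecaster expect the climb to be? The forecaster reasoned that such an elimination should be costly, because a hydride-like hydrogen and a proton-like hydrogen would have to shift charge as they meet. It reasoned that the ring nitrogen next to C6 would feed its lone pair into the growing carbonyl, and that this would bring the cost down somewhat. The forecaster argued that a trigonal C6 in a three-membered ring would leave the product less stabilised than an open-chain amide. The forecaster concluded that the barrier would come in below that of a simple alcohol.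

And the geometry? The forecaster expected C6-H6 to be stretched well beyond its normal length, since it thought the carbon-bound hydrogen the hard one to release. It expected the two hydrogens to stand close to the spacing of a hydrogen molecule. The forecaster inferred that the new bond would be almost complete and the carbonyl largely formed, so it expected a late transition state.

Now to the calculation, geometry before energy. The saddle point shows 0.99 Å for H8-H6 and 1.47 Å for C6-H6 and 1.38 Å for O8-H8 at the transition state. One word on definitions: the charges are IAO charges and the bond orders are of Wiberg's kind, in the IAO basis, at B3LYP-D3(BJ)/def2-SVP on the data set's geometries. On how far each bond has come: H8-H6 has made 30% of its change in bond order at the transition state, and C6-H6 has made 60% of its change in bond order. For the third bond, O8-H8 has made 76% of its change in bond order. Over the whole set, the three forming and breaking bonds have made 55% of their change in bond order on average. The carbonyl in the making appears as C6-O8 with a bond order of 1.18. What about the hydride and proton picture? The calculation gives H6 with a charge of -0.07 e and H8 with a charge of 0.33 e.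

Next you need energies, and a convention for them: what follows is electronic energy at B3LYP-D3/TZVP in the gas phase wherever nothing else is named, with each barrier counted from the reactant as the data set optimised it on its own. The RGD1 data set reports no path followed from this saddle point at a DFT level; it assigned the saddle point to this reaction with a trained classifier; the energies, at B3LYP-D3/TZVP, are the set's own, and the bond orders and charges are ours, at B3LYP-D3(BJ)/def2-SVP on the set's geometries. The calculation gives a barrier of 89.3 kcal/mol in electronic energy at B3LYP-D3/TZVP in the gas phase (above the reactant as the data set optimised it on its own). Between the two sides it gives a 21.7 kcal/mol reaction energy in electronic energy at B3LYP-D3/TZVP in the gas phase (between the molecules of the two sides, each as the data set optimised it on its own). For the way back it gives a reverse barrier of 67.5 kcal/mol in electronic energy at B3LYP-D3/TZVP in the gas phase (above the separate products, each as the data set optimised it on its own).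

Now take the verdicts one at a time. On the height of the climb: the blind forecast of 85.0 kcal/mol for the barrier in electronic energy at B3LYP-D3/TZVP in the gas phase (above the reactant as the data set optimised it on its own) came out 4.3 kcal/mol too low. On the distance between the two hydrogens: the blind forecast of 0.98 Å for H8-H6 at the transition state came out 0.01 Å too short, which counts as a hit. On the bond from carbon to hydrogen: the forecast of 1.55 Å for C6-H6 came out 0.08 Å too long, which counts as a hit. On the character of the saddle point: the blind forecast that the transition state would be late does not hold: the transition state is central.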